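`CC[C:7]1=[CH:3][S:8][C:6](C)(C)[CH:4]=[CH:1]1>>CC/[C:7]([CH:3]=[S:8])=[CH:1]/[CH:4]=[C:6](C)C`

`C[C:6]1(C)[CH:4]=[CH:1][C:7](c2ccccn2)=[CH:3][S:8]1>>C[C:6](C)=[CH:4]/[CH:1]=[C:7](/c1ccccn1)[CH:3]=[S:8]`

Taken from left to right as drawn, the one reaction is a six-electron ring opening of a 2H-thiopyran, in which the bond from sulfur to the saturated ring carbon breaks, to an open-chain thiocarbonyl compound with a cis middle double bond and so is the other.

In the ethyl member and the 2-pyridyl member alike, the left-hand side is a six-membered ring of five carbons and one sulfur, with two methyl groups on its saturated carbon. The ring runs S8, C3, C7, C1, C4, C6 and closes back on S8, with double bonds at C7-C3 and C4-C1. The right-hand side of each is an open chain with the same atom sequence, with the thiocarbonyl sulfur S8 at one end and C6 at the other. S8-C6 breaks, and no other bond is gone from the drawing. S8-C3 rises to a double bond, as do C6-C4 and C1-C7. C7-C3 and C4-C1 each drop to a single bond. The one group that is changed stands on C7 on both sides: an ethyl group in the ethyl member, and in the 2-pyridyl member a pyridine ring joined through the carbon next to its nitrogen. C7 is itself an atom whose bonds change, so the group sits directly on such an atom, two bonds from S8 and three from C6.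

The four reaction energies are computed at B3LYP-D3(BJ)/def2-SVP for the gas phase; the four numbers rest on the structures optimised at B3LYP-D3(BJ)/def2-SVP, on which the harmonic frequencies are computed at the same level; one definition serves both members: right-hand side less left-hand side, taken between the reactant and the product, each at its lowest located minimum; two reaction energies within 1.0 kcal/mol of each other are too close to call; otherwise the more negative one is named as the lower; each free energy is that of ideal gases at 1 atm and 298.15 K. Taken in electronic energy, the reaction energy is 10.5 kcal/mol in the ethyl member's case and 14.0 kcal/mol in the 2-pyridyl member's: a difference of 3.5 kcal/mol, and the ethyl member lies lower. The ethyl member's reaction energy in free energy amounts to 7.7 kcal/mol, the 2-pyridyl member's to 10.6 kcal/mol: the ethyl member is lower in reaction energy by 2.9 kcal/mol. Run the 2-pyridyl member's reaction forwards and the ethyl member's backwards, on paper: the energy of that exchange is the 2-pyridyl member's reaction energy less the ethyl member's. Between electronic energy and free energy the shifts in reaction energy are -2.8 kcal/mol for the ethyl member, -3.4 kcal/mol for the 2-pyridyl member; with its sign, the difference is +3.5 kcal/mol before and +2.9 kcal/mol after the change, 0.6 kcal/mol apart. The count for this class covers 222 pairs built from 205 reactions: the median sizes are 2.8 kcal/mol for the shift of a reaction energy and 0.3 kcal/mol for the change of a difference; in eight pairs out of ten the change stays at 0.6 kcal/mol or less; 181 pairs can be ranked in electronic energy, and in free energy the ranking is unchanged in 171, reversed in none and lost, as too close, in 10; this pair was itself counted. For one more pair from the class, carry the difference in electronic energy over unchanged; eight times out of ten the difference in free energy lies within 0.6 kcal/mol of that; in 171 of the 181 ranked pairs the lower member stays the same; single reaction energies are shifted at least twice as much, 2.8 kcal/mol against 0.3 kcal/mol in the median; the 0.6 kcal/mol reflects how the differences scatter, not how accurate the harmonic treatment is. Carried over unchanged, this pair's difference would be off by 0.6 kcal/mol, within the 0.6 kcal/mol allowed; the ethyl member stays the lower member, in electronic energy and in free energy.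

How often such an estimate holds was counted on some computed cases of the class; for further cases it may hold less often.

The electronic reaction energies are better taken from ωB97M-V/def2-TZVP, which on the same geometries gives +17.5 kcal/mol for the ethyl member and +20.7 kcal/mol for the 2-pyridyl member.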